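How high is the barrier of the step `CO[C:9]([O:7][CH2:3][C:5](CC#N)=[CH2:2])=[S:1]>>CO[C:9](=[O:7])[S:1][CH2:2][C:5](CC#N)=[CH2:3]` at each of three levels of theory, and what is its reaction energy?

The bond S1-C2 has to be made and the bond O7-C3 has to be broken. In the reactant, S1 is double-bonded to C9, and C9 also carries O7 and a methoxy group. O7 is bonded to C3, C3 is bonded to C5, and C5 bears a cyanomethyl arm and a double bond to its methylene end, C2. C9-O7 rises to a double bond and S1-C9 drops to a single bond. At the other end of the chain, C3-C5 rises to a double bond and C5-C2 drops to a single bond. C3 is then the methylene end of the alkene in the product.

The step drawn here, read from left to right, is a concerted [3,3] rearrangement of an O-allylic thiono compound to the S-allylic thiolo compound.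

The saddle point and the minima on both sides were optimised at B3LYP-D3(BJ)/def2-SVP in the gas phase, and the reacting atoms at that saddle point form a ring of six atoms, S1, C2, C5, C3, O7 and C9, in a chair. The other two levels are single points on those geometries. What does going to each of them do to the barrier of this saddle point? And how high is the barrier at each level?

Unless something else is named, an energy here is an electronic energy at B3LYP-D3(BJ)/def2-SVP in the gas phase, and a barrier is counted from the reactant at its lowest located minimum. The single-point level that differs in its basis set alone comes first: with B3LYP-D3(BJ)/def2-SVP as the reference, B3LYP-D3(BJ)/6-31G(d)//B3LYP-D3(BJ)/def2-SVP gives a barrier, counted from the reactant at its lowest located minimum, that is 1.3 kcal/mol lower, in electronic energy in the gas phase. The remaining level has another functional on that same basis set: with B3LYP-D3(BJ)/def2-SVP as the reference, M06-2X/6-31G(d)//B3LYP-D3(BJ)/def2-SVP gives a barrier, counted from the reactant at its lowest located minimum, that is 6.4 kcal/mol higher, in electronic energy in the gas phase.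

Turning to the heights themselves, the barrier in electronic energy above the reactant at its lowest located minimum in the gas phase, always with the saddle point and the minima on both sides as optimised at B3LYP-D3(BJ)/def2-SVP, comes to 27.5 kcal/mol at B3LYP-D3(BJ)/def2-SVP, 26.2 kcal/mol at B3LYP-D3(BJ)/6-31G(d) and 33.9 kcal/mol at M06-2X/6-31G(d).

What remains is the energy of the product against the reactant. The optimised structures carry a -15.6 kcal/mol reaction energy between the reactant and the product, each at its lowest located minimum, in electronic energy at B3LYP-D3(BJ)/def2-SVP in the gas phase. The single point with the other basis set gives a -15.8 kcal/mol reaction energy between the reactant and the product, each at its lowest located minimum, in electronic energy at B3LYP-D3(BJ)/6-31G(d)//B3LYP-D3(BJ)/def2-SVP in the gas phase. The remaining single point gives a -14.1 kcal/mol reaction energy between the reactant and the product, each at its lowest located minimum, in electronic energy at M06-2X/6-31G(d)//B3LYP-D3(BJ)/def2-SVP in the gas phase.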